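Notes to self on the ring hydrogen shift in `Oc1c[cH:8][nH:1]n1`. Start with what sits where. The ring has five members, with two neighbouring nitrogens and three carbons. N1 already carries one hydrogen and is bonded directly to C8. C8 carries H8. The hydroxy group sits on the carbon next to the other nitrogen, across the ring from C8, so it is on neither of the reacting atoms. The product is `OC1=N[NH2+:1][C-:8]=C1`: N1 now holds two hydrogens and a formal positive charge, and C8 has no hydrogen and a formal negative charge. Two bonds are redrawn. C8-H8 breaks. N1-H8 forms. H8, C8 and N1 make a ring of three atoms at the transition state.

What would one guess from the drawings alone? The forecaster reasoned that H8 would have to bridge two atoms that are themselves bonded, and it thought that such a bridge should be poorly stabilised. The forecaster argued that the product should be costly, since the cyclic conjugation of the ring would be given up and charges would be separated. The forecaster assumed that the hydroxy group would do nothing useful to offset that cost. From these points it expected a very high barrier. The forecaster inferred that a product so costly should push the transition state late. The forecaster pictured H8 sliding across, so that the two bonds would change together. It expected no intermediate and a path in one stage.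

Conventions before any number: barriers are counted from the minimum at the reactant end of the path; unless something else is named they are given in electronic energy, in the gas phase, at B3LYP-D3(BJ)/def2-SVP. Also, by bond order is meant the Wiberg bond order in the IAO basis, by charge the IAO charge.

Now along the path, from the reactant end. The thing to look at near the start of the stretch is where H8 stands between C8 and N1 and what the energy already is: at 6% of the stretch of the path in which the bonds change the electronic energy at B3LYP-D3(BJ)/def2-SVP in the gas phase is 52.6 kcal/mol above the minimum at the reactant end of the path, with N1-H8 at 1.65 Å (bond order 0.05), C8-H8 at 1.15 Å (0.88).

Next question: where does the top sit? The calculation puts it like this: the transition state lies at 56% of the stretch of the path in which the bonds change. On the position: the blind forecast that the transition state would be late does not hold: judged by how far the bond changes have come, the transition state is central.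

How high is the top? The calculation gives an 87.3 kcal/mol barrier in electronic energy above the minimum at the reactant end of the path at B3LYP-D3(BJ)/def2-SVP in the gas phase. With the second functional on the same geometries it gives an 84.2 kcal/mol barrier in electronic energy above the minimum at the reactant end of the path at ωB97M-V/def2-TZVP//B3LYP-D3(BJ)/def2-SVP in the gas phase. On the height: the blind forecast of 75.0 kcal/mol for the barrier in electronic energy above the minimum at the reactant end of the path at B3LYP-D3(BJ)/def2-SVP in the gas phase came out 12.3 kcal/mol too low.

How do the two bonds stand relative to each other at the top? According to the calculation, C8-H8 and N1-H8 are about equally far along at the transition state. For the midpoints, C8-H8 is half changed at 48% of the stretch of the path in which the bonds change, and N1-H8 is half changed at 52% of that stretch. On the sequence: the blind forecast that the two bonds would change together along the path is left without a verdict here.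

Past the top, look again at H8, now on the nitrogen side of the three-membered arrangement, and check what energy remains: at 76% of the stretch of the path in which the bonds change the electronic energy at B3LYP-D3(BJ)/def2-SVP in the gas phase is 82.7 kcal/mol above the minimum at the reactant end of the path, with N1-H8 at 1.09 Å (bond order 0.70), C8-H8 at 1.57 Å (0.15).

Last thing to note is the shape of the whole path: the blind forecast that the path would run in one stage holds: the path runs in one stage.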